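`CC(=O)O/[CH:3]=[CH:4]/[CH2:6][S:8][C:2]#[N:1]`

A: The acetoxy group sits on C3, an alkene carbon bonded to C4, and C6 is the methylene end that carries S8, with the cyano group on that sulfur.

B: What is the step as drawn?

A: It runs `CC(=O)O/[CH:3]=[CH:4]/[CH2:6][S:8][C:2]#[N:1]>>CC(=O)O[C@H:3]([CH:4]=[CH2:6])[N:1]=[C:2]=[S:8]`. N1-C3 forms and S8-C6 breaks. C6-C4 rises to a double bond, C2-S8 rises to a double bond, N1-C2 drops from a triple to a double bond, and C4-C3 drops to a single bond. The reacting atoms form a ring of six atoms at the transition state.

A: The step drawn here, read from left to right, is a [3,3]-sigmatropic rearrangement of an allylic cyanate or thiocyanate to an isocyanate or isothiocyanate.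

B: What would one expect from the structures alone?

A: The forecaster reasoned that the acetoxy group would stabilize positive character across the allyl fragment in a polarized transition state. That should put the barrier below that of a plain allylic thiocyanate. The forecaster reasoned that the isothiocyanate linkage would be intrinsically preferred over the thiocyanate linkage. It expected some further stabilization from oxygen and nitrogen sharing C3 in the product. It thought the terminal vinyl group would be only slightly less stable than the enol ester alkene. The rearrangement should therefore be clearly exothermic.

B: Which setting do the numbers take?

A: The setting, unless another is named: electronic energy, ωB97M-V/def2-TZVP//B3LYP-D3(BJ)/def2-SVP, the gas phase, with a barrier measured from the reactant at its lowest located minimum.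

B: How high is the barrier, then?

A: The calculation finds a barrier of 23.2 kcal/mol in electronic energy above the reactant at its lowest located minimum at ωB97M-V/def2-TZVP//B3LYP-D3(BJ)/def2-SVP in the gas phase. The blind forecast of 22.0 kcal/mol for the barrier in electronic energy above the reactant at its lowest located minimum at ωB97M-V/def2-TZVP//B3LYP-D3(BJ)/def2-SVP in the gas phase came out 1.2 kcal/mol too low, which counts as a hit.

B: That is the bare electronic energy. What stands beside it?

A: Next comes a barrier of 22.7 kcal/mol in electronic energy with zero-point energy above the reactant at its lowest located minimum at ωB97M-V/def2-TZVP//B3LYP-D3(BJ)/def2-SVP in the gas phase.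

B: And what is the enthalpy of activation?

A: It is the heat content of the saddle point minus that of the reactant, with vibrational and thermal terms included. The step has a barrier of 22.2 kcal/mol in enthalpy above the reactant at its lowest located minimum at ωB97M-V/def2-TZVP//B3LYP-D3(BJ)/def2-SVP in the gas phase.

B: And the free energy?

A: The harmonic treatment gives a barrier of 24.2 kcal/mol in free energy (harmonic, 1 atm) above the reactant at its lowest located minimum at ωB97M-V/def2-TZVP//B3LYP-D3(BJ)/def2-SVP in the gas phase. The low-mode treatment gives a barrier of 23.6 kcal/mol in free energy (low modes after Grimme, 1 atm) above the reactant at its lowest located minimum at ωB97M-V/def2-TZVP//B3LYP-D3(BJ)/def2-SVP in the gas phase. The other standard state brings a barrier of 24.2 kcal/mol in free energy (harmonic, 1 M) above the reactant at its lowest located minimum at ωB97M-V/def2-TZVP//B3LYP-D3(BJ)/def2-SVP in the gas phase and a barrier of 23.6 kcal/mol in free energy (low modes after Grimme, 1 M) above the reactant at its lowest located minimum at ωB97M-V/def2-TZVP//B3LYP-D3(BJ)/def2-SVP in the gas phase.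

B: From where is all this counted?

A: So far from the reactant at its lowest located minimum. The minimum at the reactant end of the path is a starting point of its own, and from it the climb comes out as a barrier of 23.2 kcal/mol in electronic energy above the minimum at the reactant end of the path at ωB97M-V/def2-TZVP//B3LYP-D3(BJ)/def2-SVP in the gas phase.

B: Where does the step lead?

A: As for the reaction energy, the blind forecast of -13.0 kcal/mol for the reaction energy in electronic energy between the reactant and the product, each at its lowest located minimum at ωB97M-V/def2-TZVP//B3LYP-D3(BJ)/def2-SVP in the gas phase came out 9.0 kcal/mol too low. The step has a -4.0 kcal/mol reaction energy in electronic energy between the reactant and the product, each at its lowest located minimum at ωB97M-V/def2-TZVP//B3LYP-D3(BJ)/def2-SVP in the gas phase. The path has a -3.1 kcal/mol reaction energy in electronic energy between the minima at the two ends of the path at ωB97M-V/def2-TZVP//B3LYP-D3(BJ)/def2-SVP in the gas phase. The same path has a -9.3 kcal/mol reaction energy in electronic energy between the minima at the two ends of the path at B3LYP-D3(BJ)/def2-SVP in the gas phase.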